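`[CH:4]#[N+:8][CH2-:9].C/[N:5]=[CH:7]/CCC#N>>C[N:5]1[CH2:9][N:8]=[CH:4][C@@H:7]1CCC#N`

`[CH:4]#[N+:8][CH2-:9].C/[N:5]=[CH:7]/CC(F)F>>C[N:5]1[CH2:9][N:8]=[CH:4][C@H:7]1CC(F)F`

The two reactions shown share their class: either one, taken from left to right as drawn, is a 1,3-dipolar cycloaddition of a nitrile ylide to an imine.

The single change: the cyanomethyl member has a cyanomethyl group where the difluoromethyl member has a difluoromethyl group. The left-hand side of each member holds two molecules. One is the same nitrile ylide in both: C4 at the terminal end, N8 in the middle with the positive formal charge, and C9, a methylene end, with the negative one. The other is an imine, with a methyl group on N5 and a double bond from N5 to C7. The right-hand side of each member is one molecule, a five-membered ring of N5, C9, N8, C4 and C7, with no formal charges. In both members C4-C7 forms and C9-N5 forms, closing the ring. C7-N5 drops to a single bond. The triple bond of the ylide appears as a double bond in the ring. No bond breaks outright. The changed group hangs on a methylene carbon bonded to C7, on both sides of the arrow. Its own carbon stands two bonds from C7: it is neither on a reacting atom nor next to one.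

Either member's reaction energy is a difference between the separate, relaxed molecules of the two sides: right-hand side less left-hand side; the four reaction energies are computed at B3LYP-D3(BJ)/def2-SVP for the gas phase; a difference of 1.0 kcal/mol or less is too close to call; above that, the lower reaction energy is the more negative or less positive one; neither kind of energy has structures of its own: structures and harmonic frequencies are those of B3LYP-D3(BJ)/def2-SVP; in the free energies the temperature is 298.15 K and each molecule is an ideal gas at 1 atm; two molecules end as one in both reactions: translation and rotation are given up for vibration, a loss of entropy that the free energy counts and the electronic energy does not.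

The cyanomethyl member has a reaction energy of -60.3 kcal/mol in electronic energy, the difluoromethyl member one of -61.4 kcal/mol: a difference of 1.1 kcal/mol, and the difluoromethyl member lies lower.

The reaction energies in free energy are -41.2 kcal/mol (the cyanomethyl member) and -42.1 kcal/mol (the difluoromethyl member), 0.9 kcal/mol from each other: no lower member is named.

The difference, the difluoromethyl member's reaction energy less the cyanomethyl member's, is itself a reaction energy: that of a formal exchange, the difluoromethyl member's reaction run forwards and the cyanomethyl member's run backwards.

As the kind of energy changes, the cyanomethyl member's reaction energy shifts by +19.1 kcal/mol, the difluoromethyl member's by +19.3 kcal/mol: the difference goes from -1.1 kcal/mol to -0.9 kcal/mol, a change of 0.2 kcal/mol.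

The count for this class covers 41 pairs built from 41 reactions: by size, reaction energies shift by 19.2 kcal/mol in the median and differences change by 0.3 kcal/mol; eight in ten differences change by no more than 0.5 kcal/mol; 35 pairs can be ranked in electronic energy, and in free energy the ranking is unchanged in 32, reversed in none and lost, as too close, in 3; the pairs counted for the class include this pair.

On a further pair from this class, the difference in free energy can be put equal to the one in electronic energy, a rule that is off by 0.5 kcal/mol or less eight times out of ten; the lower member stays the lower in 32 of 35 pairs that can be ranked; one reaction energy alone shifts by 19.2 kcal/mol in the median, at least double the 0.3 kcal/mol of a difference; the accuracy of the harmonic treatment is not what these counts test.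

In this pair the difference changes by 0.2 kcal/mol, within the rule's 0.5 kcal/mol; and a ranking is possible in electronic energy (the difluoromethyl member lower) but not in free energy.

How often such an estimate holds was counted on some computed cases of the class; for further cases it may hold less often.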